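What did the forecaster have to go on, and what was withheld? It had the two drawn molecules, the bonds that change, the method and the medium; it had no energy, no length and no bond order. The drawn reaction is `C=N[N:2]=[CH2:1].C[N:6](O)[CH3:8]>>C=N[N:2]([CH2:1][N:6](C)O)[CH3:8]`. To fix names, partner A is `C=N[N:2]=[CH2:1]`, which bears C1 and N2, and partner B is `C[N:6]([CH3:8])O`, which bears N6 and C8. From the drawing alone anyone can read that N6-C1 forms, that C8-N2 forms and that C8-N6 breaks. The methyl carbon is handed from one nitrogen to another. The atoms C8, N6, C1 and N2 close a ring of four atoms at the transition state.

How did the forecaster get from that to a barrier? The forecaster reasoned that a methyl group should be attacked from the back, with the incoming and the leaving nitrogen on opposite sides. It reasoned that the small ring would force both nitrogens onto the same side of the methyl carbon, at angles away from the ideal. The forecaster thought the hydroxyl group on N6 would weaken that nitrogen as a nucleophile. It thought the second double bond of the azine would help by spreading charge as N2 takes its new bond. The forecaster judged the four-centre methyl shift to be the decisive cost, and it expected a costly step.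

How did it get to the lengths? The forecaster pictured the methyl carbon about midway between the two nitrogens, so that C8-N2 should be stretched beyond an ordinary single bond. The forecaster expected N6-C1 to be the tighter and more advanced of the two new bonds, yet still an incomplete one. The forecaster concluded that a balanced making and breaking would put the transition state in the middle of the path.

What has to be known before any of this can be weighed? The geometry of the saddle point comes before the energy. What is the separation of the hydroxylamine nitrogen and the methylene carbon there? The optimised structure has an N6-C1 distance of 1.49 Å at the transition state, and beside it stands an N6-C1 distance of 1.47 Å at the product end of the path. On this contact, the blind forecast of 1.95 Å for N6-C1 at the transition state came out 0.46 Å too long. And the methyl carbon, where is it with respect to its new nitrogen? In the same structure one finds a C8-N2 distance of 2.22 Å. The forecast of 2.15 Å for C8-N2 came out 0.07 Å too short, which counts as a hit. For the bond that is given up, the calculation places a C8-N6 distance of 2.01 Å, against a C8-N6 distance of 1.45 Å at the reactant end of the path.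

Lengths say where the atoms are; how much bonding is there between them? A convention is needed here: charges are IAO charges and bond orders are Wiberg bond orders in the IAO basis, at B3LYP-D3(BJ)/def2-SVP. By that measure N6-C1 stands at 94% of its change in bond order at the transition state, while C8-N2 stands at 38% of its change in bond order. For the breaking bond, C8-N6 stands at 55% of its change in bond order. Over the set, the three forming and breaking bonds have made 62% of their change in bond order on average. That brings up the place of the saddle point on the path: the blind forecast that the transition state would be central does not hold: the saddle point is late.

How high does all this stand? The convention for energies has to be fixed before a number is named: what follows is electronic energy at ωB97M-V/def2-TZVP on geometries from B3LYP-D3(BJ)/def2-SVP in the gas phase wherever nothing else is named, with each barrier counted from the complex of the two partners. What does it cost to bring each molecule into shape? In the decomposition, the 37.1 kcal/mol of electronic energy to distort partner A, the 55.8 kcal/mol of electronic energy to distort partner B and the electronic interaction energy of -33.4 kcal/mol between them add up to the barrier of 59.5 kcal/mol in electronic energy above the separated molecules at B3LYP-D3(BJ)/def2-SVP in the gas phase. Across the whole step the computed path shows a reaction energy of -12.1 kcal/mol in electronic energy between the minima at the two ends of the path at ωB97M-V/def2-TZVP//B3LYP-D3(BJ)/def2-SVP in the gas phase. Counted from the complex, the step has a 70.7 kcal/mol barrier in electronic energy above the complex of the two partners at ωB97M-V/def2-TZVP//B3LYP-D3(BJ)/def2-SVP in the gas phase. As to the height, the blind forecast of 45.0 kcal/mol for the barrier in electronic energy above the complex of the two partners at ωB97M-V/def2-TZVP//B3LYP-D3(BJ)/def2-SVP in the gas phase came out 25.7 kcal/mol too low.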